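Start with the drawing, `[CH:1]1=[C:6](c2cccnc2)[CH2:9][N:7]=[N:5][CH2:3]1`. Its ring has six atoms, two of them nitrogens side by side. C6 carries the pyridyl ring and has a double bond to C1, which bears one hydrogen. C3 and C9 are both methylene groups, and each of them is bonded to one nitrogen of the azo unit: C3 to N5, C9 to N7. So C9 sits next to the carbon with the pyridyl ring, while C3 sits next to the carbon with the hydrogen.

What happens to this ring? The products are `[CH2:3]=[CH:1][C:6](=[CH2:9])c1cccnc1` and `[N:7]#[N:5]`. Two bonds break, C3-N5 and C9-N7. C6-C1 drops to a single bond. C1-C3 rises to a double bond, C9-C6 rises to a double bond, and N5-N7 rises to a triple bond. The ring thus falls apart into a conjugated diene and dinitrogen.

What would you make of this with only the structures in front of you? Here is how a forecaster reasoned. From the structures one would expect nothing beyond these bond changes, so a single transition state should carry them all with no intermediate. The forecaster reasoned that dinitrogen was a very stable fragment to lose and that the diene gained conjugation with the pyridyl ring. A step with that driving force should reach its transition state early, with the nitrogen-nitrogen bond still short of a triple bond. The forecaster thought the barrier should be real all the same, since ordinary carbon-nitrogen single bonds would have to stretch.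

And the two breaking bonds, would they keep pace? The forecaster argued that a stretching C3-N5 would spread radical or partial charge over C3, C1 and C6 and let the pyridyl ring help directly. A stretching C9-N7 would leave that ring on the central carbon of the allylic unit, where it should help less. The forecaster concluded that C3-N5 should run ahead of C9-N7 on a path that would still have one stage.

Now for the calculation. What follows is electronic energy at B3LYP-D3(BJ)/def2-SVP in the gas phase wherever nothing else is named, with each barrier counted from the minimum at the reactant end of the path, and by bond order is meant the Wiberg bond order in the IAO basis, by charge the IAO charge.

You can now follow the reaction along its path, from the reactant end to the product end. Keep your eyes on C9-N7 and C3-N5, on the length of each and on its bond order. 4% into the stretch of the path in which the bonds change, the electronic energy at B3LYP-D3(BJ)/def2-SVP in the gas phase stands at 3.0 kcal/mol above the minimum at the reactant end of the path; C9-N7 is 1.57 Å long (bond order 0.89), C3-N5 is 1.61 Å long (0.86).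

Where does the transition state lie along the way? The transition state lies at 28% of the stretch of the path in which the bonds change. The blind forecast that the transition state would be early holds: judged by how far the bond changes have come, the transition state is early.

How high is that saddle point? The calculation finds a barrier in electronic energy above the minimum at the reactant end of the path at B3LYP-D3(BJ)/def2-SVP in the gas phase that comes to 9.9 kcal/mol. Beside it stands a barrier in electronic energy above the minimum at the reactant end of the path at ωB97M-V/def2-TZVP//B3LYP-D3(BJ)/def2-SVP in the gas phase that comes to 12.8 kcal/mol. On the height of the climb, the blind forecast of 32.0 kcal/mol for the barrier in electronic energy above the minimum at the reactant end of the path at B3LYP-D3(BJ)/def2-SVP in the gas phase lies 22.1 kcal/mol over the calculated value.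

The next thing to ask about is timing. Do the two bonds change in one go, or one after the other? C3-N5 reaches half of its change at 33% of the stretch of the path in which the bonds change, and C9-N7 reaches half of its change at 37% of that stretch. The blind forecast that C3-N5 would change before C9-N7 along the path stays open: the calculation does not settle it.

You have now gone over the saddle point, so turn to the product end and look at the same two bonds there. 99% into the stretch of the path in which the bonds change, the electronic energy at B3LYP-D3(BJ)/def2-SVP in the gas phase stands at 21.2 kcal/mol below the minimum at the reactant end of the path; C9-N7 is 2.51 Å long (bond order 0.05), C3-N5 is 2.54 Å long (0.05).

And the shape of the path as a whole? The blind forecast that the path would run in one stage holds: the path has a single stage.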